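Let us put on the board what the forecaster could see, and what not. It saw the reactant `C[C:8](N[CH3:5])=[C:6](N)[NH2:7]`, the two products `[H]/[N:7]=[C:6](\N)[C:8]1(C)N[CH2:5]1` and `[H][H]`, and which bonds change. It saw no number of any calculation.

We read the drawing ourselves. C5 is the methyl carbon on the amine nitrogen, and that nitrogen sits on C8. C8 is double-bonded to C6, which carries two amino groups, one of them N7. Between reactant and product C5-H5 breaks and N7-H7 breaks. H7-H5 forms, which gives dihydrogen, and C5-C8 forms, which gives a three-membered ring of C5, C8 and the nitrogen between them. C6-C8 drops to a single bond and C6-N7 rises to a double bond. The reacting atoms make a ring of six at the saddle point.

Now the forecaster's reasoning. The forecaster pictured the two hydrogens meeting with opposite polarity, hydride-like from carbon and proton-like from nitrogen. It reasoned that four bonds changing in one step, a small ring to be built and conjugation to be given up should make the step costly. The forecaster thought that expelling dihydrogen from carbon and nitrogen in this manner would generally be expensive. It expected the products to lie above the reactant, so that the transition state would be pushed toward the product side. The forecaster concluded that the hydrogen-hydrogen contact should be close to that of the finished molecule at the saddle point. It expected the carbon-carbon contact to be long there, since it thought the carbon framework would come after the hydrogen transfer.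

What does the calculation give? We take geometry before energy. The saddle point shows H7-H5 at 1.11 Å and C5-C8 at 1.87 Å and C5-H5 at 1.68 Å and N7-H7 at 1.23 Å at the transition state. For anything beyond distances we need a convention: charges are IAO charges and bond orders are Wiberg bond orders in the IAO basis, at B3LYP-D3(BJ)/def2-SVP on the data set's geometries. On the two bonds that break: C5-H5 has made 57% of its change in bond order at the transition state, and N7-H7 has made 40% of its change in bond order. On the two that form: H7-H5 has made 36% of its change in bond order, and C5-C8 has made 48% of its change in bond order. Over the set, the four forming and breaking bonds have made 45% of their change in bond order on average. The calculation also gives a synchronicity of 0.89 at the transition state. For the polarity of the two hydrogens we find H5 with a charge of -0.14 e at the transition state and H7 with a charge of 0.13 e.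

Now we need energies, and here unless something else is named, an energy here is an electronic energy at B3LYP-D3/TZVP in the gas phase, and a barrier is counted from the reactant as the data set optimised it on its own. The RGD1 data set gives the energies, at B3LYP-D3/TZVP; ours, on the set's geometries, are the bond orders and charges, at B3LYP-D3(BJ)/def2-SVP; the set assigned the saddle point to this reaction with a trained classifier, and it reports no path followed from it at a DFT level. The calculation gives a 96.2 kcal/mol barrier in electronic energy at B3LYP-D3/TZVP in the gas phase (above the reactant as the data set optimised it on its own). For the two sides it gives a reaction energy in electronic energy at B3LYP-D3/TZVP in the gas phase (between the molecules of the two sides, each as the data set optimised it on its own) that comes to 31.1 kcal/mol. For the way back it gives a 65.0 kcal/mol reverse barrier in electronic energy at B3LYP-D3/TZVP in the gas phase (above the separate products, each as the data set optimised it on its own).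

Then the verdicts, item by item. On the height: the blind forecast of 85.0 kcal/mol for the barrier in electronic energy at B3LYP-D3/TZVP in the gas phase (above the reactant as the data set optimised it on its own) came out 11.2 kcal/mol too low. On the look of the saddle point: the blind forecast that the transition state would be late does not hold: this is a central transition state. On the hydrogen-hydrogen contact: the blind forecast of 0.95 Å for H7-H5 at the transition state came out 0.16 Å too short. On the ring-closing contact: the forecast of 2.15 Å for C5-C8 came out 0.28 Å too long.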